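In the drawing `C1CC12[CH:6]=[CH:3][CH:4]=[CH:2]2.C[C:5](c1ccco1)=[S:7]>>C[C@@:5]1(c2ccco2)[C@@H:6]2C3(CC3)[C@@H:2]([CH:4]=[CH:3]2)[S:7]1`, a methyl group and a furan ring sit on C5, the carbon that carries the sulfur atom S7, while a spiro carbon shared with a cyclopropane ring stands next to both C6 and C2. The step drawn here, read from left to right, is a hetero-Diels-Alder reaction of a diene with a thiocarbonyl compound.

The diene is `[CH:3]1=[CH:6]C2([CH:2]=[CH:4]1)CC2`, a five-membered carbon ring with the double bonds C6-C3 and C4-C2; the spiro carbon is the fifth atom of this ring. The thiocarbonyl compound is `C[C:5](=[S:7])c1ccco1`, in which C5 is double-bonded to S7 and the furan ring is attached through the ring carbon next to its oxygen. The product is `C[C@]1(c2ccco2)S[C@@H]2C=C[C@H]1C21CC1`, a single bicyclic molecule that also carries the cyclopropane ring at its spiro carbon.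

C6-C5 is a new bond, and C2-S7 is a new bond. C5-S7 drops to a single bond. C6-C3 drops to a single bond, and C4-C2 drops to a single bond. C3-C4 rises to a double bond. The atoms C5, C6, C3, C4, C2 and S7 make up a six-membered ring of the product, and the spiro carbon bridges C6 and C2 across it. In the product, C5 is bonded to the methyl group, the furan ring, S7 and C6. C6 is bonded to C5, C3, the spiro carbon and a hydrogen, and C2 is bonded to S7, C4, the spiro carbon and a hydrogen. The product is drawn with a defined configuration at C5, C6 and C2.

All energies are electronic energies in the gas phase; a reaction energy is the difference between the separate, relaxed molecules of the two sides; the two levels differ in how the energy is computed, not in the structures: the geometries are those of B3LYP-D3(BJ)/def2-SVP. For this step the calculation gives a reaction energy of -17.0 kcal/mol at B3LYP-D3(BJ)/def2-SVP and of -22.6 kcal/mol at ωB97M-V/def2-TZVP; that is a shift of -5.6 kcal/mol. For this class (160 counted steps), shifts run from -5.9 kcal/mol to -1.6 kcal/mol in eight cases of ten, with a median of -3.8 kcal/mol; among those counted, this step lies inside that span. For a further step in this class, the estimate of the reaction energy at ωB97M-V/def2-TZVP is the value at B3LYP-D3(BJ)/def2-SVP less 3.8 kcal/mol, usually to within 2.2 kcal/mol (how far that span reaches from its median); such a margin covers the move from one level to the other and says nothing of the error left at the second; in this class the margin exceeds half of the median shift (2.2 kcal/mol against 3.8 kcal/mol): eight of ten counted steps shift the same way, by anything from -5.9 kcal/mol to -1.6 kcal/mol, so the rule gives the direction rather than the size. For this step the rule yields -17.0 kcal/mol less 3.8 kcal/mol, that is -20.8 kcal/mol; the value computed at ωB97M-V/def2-TZVP is -22.6 kcal/mol, a gap of 1.8 kcal/mol, inside the margin; the rule aside, 5.6 kcal/mol separates the value at B3LYP-D3(BJ)/def2-SVP from the value at ωB97M-V/def2-TZVP.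

How often such an estimate holds was counted on some computed cases of the class; for further cases it may hold less often.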